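`C[C@@H]1C(=O)[NH:6][CH:3]=[CH:1]1>>C[C@@H]1C(=O)[NH+:6]=[C-:3][CH2:1]1`

As drawn, the reactant is a five-membered lactam ring that carries a methyl group beside its carbonyl carbon and a carbon-carbon double bond next to the ring nitrogen. One hydrogen migrates between the two carbons of that double bond: C1-H3 forms and C3-H3 breaks. The product is drawn with a formally negative carbon doubly bonded to a formally positive nitrogen.

Reactant end of the path, transition state, product end: in that order, the Wiberg orders (IAO basis, at B3LYP-D3(BJ)/def2-SVP) of the bonds that change: C1-H3 0.00, 0.42, 0.92; C3-H3 0.94, 0.49, 0.02; C3-N6 1.09, 1.18, 1.52; C1-C3 1.83, 1.45, 1.06.

H3 leaves the alkene carbon attached to nitrogen and arrives at the neighbouring alkene carbon, and in the calculation the bonds that form or break have come about equally far at the transition state: between 46% and 49% of their change in bond order. Over the bonds that form or break (C1-H3 and C3-H3), and not over those that only change their order, the synchronicity at the transition state comes to 0.96; at 1 all of them would have gone through the same share of their change in bond order. C1 is the ring carbon that lies between the methyl-bearing stereocentre and C3, and it becomes a methylene group in the product. C1-H3 makes up 64% of the stretching of the two forming and breaking bonds in the transition state's imaginary mode (1326i cm-1): the largest share.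

The IAO charges on the named atoms, at B3LYP-D3(BJ)/def2-SVP, in e, again at the reactant end of the path, the transition state and the product end: N6 -0.31, -0.29, -0.23; C3 -0.05, -0.21, -0.14; H3 0.15, 0.22, 0.16; C1 -0.21, -0.15, -0.27.

C3 is the ring carbon bonded to the amide nitrogen N6, the atom that holds the formal negative charge in the product as drawn. For this atom the computed populations show that the largest shift toward negative charge among the named atoms on the way to the transition state is C3's: 0.16 e. Reactant end of the path, transition state, product end: in that order, the sum of the Wiberg orders of the changing bonds that end at one atom: C3 (C3-H3, C3-N6 and C1-C3): 3.86, 3.12, 2.60, the transition state's neither the lowest nor the highest of the three by as much as 0.10.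

For the migration of H3 across the ring's former double bond, the calculation gives a barrier in electronic energy above the minimum at the reactant end of the path at ωB97M-V/def2-TZVP//B3LYP-D3(BJ)/def2-SVP in the gas phase that comes to 59.4 kcal/mol.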